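`[CH2:5]1[N:3]([C@H](C(Nc2nccs2)=O)CC(C)C)[CH2:2][CH2:1][N:4]([CH2:6]1)S(C)(=O)=O`

N3 carries a stereogenic carbon that bears an isobutyl group and an amide carbonyl, and the amide nitrogen leads on to a thiazole ring, while N4 carries the sulfur of a methylsulfonyl group. The molecule is `[CH2:5]1[N:3]([C@H](C(Nc2nccs2)=O)CC(C)C)[CH2:2][CH2:1][N:4]([CH2:6]1)S(C)(=O)=O`. What happens here is a piperazine ring passing out of its chair. The moving part is the ring C2-C1-N4-C6-C5-N3, in which N3 and N4 face each other across the ring, joined by the carbon pairs C1-C2 and C5-C6. Behind the geometries and energies stands a neural network potential, OrbMol v2. The drawing leaves several questions open. What shape does the ring take at each point? Does its total pucker change along the way? Does N3 alter the angles around it as the ring folds? What does the fold cost in energy, and what does the return cost? The ring begins as a chair and finishes as a boat-like form. In the chair the total pucker of the ring is 0.54 Å, at the saddle point 0.53 Å, in the boat-like form 0.70 Å. The sum of the three bond angles at N3 reads 344° at the saddle point, against about 345° in the chair and about 345° in the boat-like form. The zero is the first minimum, in gas-phase electronic energy. The fold passes over a 5.5 kcal/mol barrier. The path was followed from a single starting conformer. Counted from the start, the final form is 1.6 kcal/mol higher. The potential approximates ωB97M-V in def2-TZVPD. The boat-like form then faces 3.9 kcal/mol for the reverse step. Throughout the motion, the methylsulfonyl group stays on N4 and the amide-bearing side chain stays on N3. The step ends short of the opposite chair, which was not calculated.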